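The forecaster's first thought was a question: where on the ring should the methyl radical land? The drawing answers it: `C(c1csc(N[c:7]2[cH:2][cH:5]cc3c2cc[nH]3)n1)(C)(C)C.[CH3:1]>>N(c1scc(C(C)(C)C)n1)[C:7]1=c2c([nH]cc2)=C[CH:5][C@H:2]1[CH3:1]`. The methyl carbon is C1, and a new C2-C1 bond forms. C2 is a methine carbon of a six-membered ring, bonded to C5 and C7. C7 bears the nitrogen linker to a thiazole ring, and that thiazole carries a tert-butyl group. The six-membered ring is fused to a five-membered nitrogen ring. In the product, C2 is a saturated carbon with the methyl group and one hydrogen, and C5 is drawn as the radical centre. The change drawn is an addition of a small carbon radical to a carbon of a six-membered aromatic ring.

The forecaster reasoned that methyl is a nearly neutral radical, so polar effects should be modest. The amino group next door and the fused pyrrole ring should help a little. The forecaster reasoned that they raise the highest filled levels of the ring and spread the spin further than in plain benzene. The electronic barrier should therefore sit slightly below that of the parent arene. The forecaster argued that the free energy barrier would be dominated by the cost of bringing two separate species together. Lost translational and rotational entropy should make up that cost, and zero-point changes should add a little more. The forecaster judged that the addition gives off heat but pays for disturbing the ring. A transition state early to moderately early would then be expected. The forecaster pictured the forming bond as long there. It expected a length typical for methyl attack on an aromatic carbon.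

In what follows, numbers mean gas-phase free energy (low modes after Grimme, 1 atm and 298 K), counted from the separated molecules. A neural network potential named OrbMol v2 provided the coordinates and energies. The step comes with a -1.4 kcal/mol reaction energy, between the separated, relaxed molecules of both sides. Reaching the transition state means a 20.3 kcal/mol barrier. The blind forecast of 16.0 kcal/mol for the barrier turned out 4.3 kcal/mol too low. The path was followed from a single initial conformer.

Around the ring, the calculation shows C2-C5 at 1.40 Å at the path's start, a C2-C5 distance of 1.43 Å in the transition state and a C2-C5 distance of 1.51 Å in the path's last minimum. Right beside it stand a C7-C2 distance of 1.38 Å in the path's first minimum, a C7-C2 distance of 1.41 Å at the transition state and a C7-C2 distance of 1.51 Å at the path's end. The new bond shows C2-C1 measuring 1.55 Å at the product end of the path. The transition state itself has C2-C1 measuring 2.18 Å in the transition structure. The forecast of 2.30 Å for C2-C1 was 0.12 Å too long. The potential approximates ωB97M-V in def2-TZVPD. To match DFT on steps of this kind, the energy of the separated reactants was raised by four tenths of a kcal/mol.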